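`CC(C)CC(C)(C)[S@H+:3][SiH2-:4]`

Start with what sits on the reacting atoms. S3 carries a tertiary alkyl group, whose attached carbon bears two methyl groups and an isobutyl chain, and Si4 carries two hydrogens of its own. The step as drawn is `CC(C)CC(C)(C)[S@H+:3][SiH2-:4]>>CC(C)CC(C)(C)[S:3][SiH3:4]`. As drawn, from left to right, this step is a shift of a hydrogen from sulfur to silicon in the Lewis adduct of a silylene with a single thiol molecule, the second half of the insertion into the S-H bond, computed in the gas phase. On the left stands `CC(C)CC(C)(C)[SH+:3][SiH2-:4]`, one molecule with two formal charges: plus on S3, minus on Si4. S3 is three-coordinate there, and the labelled structure draws it as a stereocentre. H3 is the hydrogen on S3. On the right stands `CC(C)CC(C)(C)[S:3][SiH3:4]`, a neutral sulfide with a silyl group on sulfur. The S3-H3 bond breaks and the Si4-H3 bond forms. S3 ends up two-coordinate, its stereocentre gone and both formal charges gone with it. Si4 now holds three hydrogens, the former H3 among them.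

In this class one molecule becomes another; a single level serves throughout, B3LYP-D3(BJ)/def2-SVP in the gas phase, for geometries and harmonic frequencies too; for both reaction energies the reactant side's energy is taken off the product side's: a difference between the reactant and the product, each at its lowest located minimum. This step's reaction energy is -40.9 kcal/mol in electronic energy and -40.2 kcal/mol with zero-point energy: a correction of +0.7 kcal/mol. The correction is a change in zero-point energy, the energy that every vibration keeps even at absolute zero: as many molecules leave as entered, and what changes is how stiff the vibrations are. Leaving the class aside and counting all 17,607 computed steps in which one molecule becomes another, none larger than 26 non-hydrogen atoms, 0.0 kcal/mol is the median correction, and from -0.9 kcal/mol to +1.9 kcal/mol lie four in five; so the rule by the count of molecules reads, for a step of no known class: its electronic reaction energy unchanged, with 1.9 kcal/mol as the margin. In this one class 141 steps are counted: median correction +0.8 kcal/mol, four fifths of them between +0.7 kcal/mol and +1.0 kcal/mol; this step lies at the lower end of that range. On a further step of the class the estimate of the reaction energy with zero-point energy is its electronic reaction energy plus 0.8 kcal/mol, with a margin of 0.2 kcal/mol, that range's farthest reach from its median, which covers at least four in five of the counted steps; the two margins come from how far the corrections scatter; the error of the level itself is in neither. Here the rule by the count of molecules leaves -40.9 kcal/mol as it stands, and the calculation gives -40.2 kcal/mol: a gap of 0.7 kcal/mol, inside that rule's margin of 1.9 kcal/mol. The class's rule yields -40.9 kcal/mol plus 0.8 kcal/mol, that is -40.1 kcal/mol, and leaves 0.1 kcal/mol to the computed -40.2 kcal/mol: inside the class's margin of 0.2 kcal/mol; on this step the class's rule is the closer of the two.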